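Groups first, as drawn: `C=C[N:7]=[N+:2]=[N-:8].FC(F)(F)[C:1]#[C:6]C(F)(F)F>>C=C[n:7]1[n:2][n:8][c:6](C(F)(F)F)[c:1]1C(F)(F)F`. N7 carries the vinyl group, N8 is the terminal nitrogen of the azide, and N2 sits between them. C1 and C6 are the two carbons of the triple bond, and each bears a trifluoromethyl group. The two ends of the alkyne look alike in the drawing. N7-C1 forms, and so does N8-C6. The product holds a five-membered ring of three nitrogens and two carbons, with the vinyl group still on its nitrogen.

The step drawn here, read from left to right, is a 1,3-dipolar cycloaddition of an azide to an alkyne.

Now what one would guess from structures alone. The forecaster reasoned that the two trifluoromethyl groups would pull electron density from the triple bond and lower its empty pi orbital. It reasoned that the alkyne should be a good acceptor toward the filled pi orbital of the azide. A barrier below that of an unactivated alkyne should come of this. The forecaster thought the vinyl group on N7 would conjugate with the azide and stabilize the reactant. It expected the trifluoromethyl group on C1 and the vinyl group on N7 to add some cost in the transition state.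

The forecaster reasoned that the reaction energy would come from a weak alkyne pi bond and the cumulated pi bonds of the azide turning into two strong nitrogen-carbon sigma bonds and an aromatic ring. It expected the electron-poor alkyne to add driving force. It judged that the adjacent trifluoromethyl groups on the ring carbons would trim the gain through eclipsing.

Convention for these notes: unless the sentence names something else, read every energy as electronic energy at ωB97M-V/def2-TZVP on geometries from B3LYP-D3(BJ)/def2-SVP in the gas phase and every barrier as measured from the separated molecules.

So, the height of the climb. The saddle point stands at a 14.1 kcal/mol barrier at ωB97M-V/def2-TZVP//B3LYP-D3(BJ)/def2-SVP in the gas phase, in electronic energy, above the separated molecules. The blind forecast of 17.0 kcal/mol for the barrier in electronic energy above the separated molecules at ωB97M-V/def2-TZVP//B3LYP-D3(BJ)/def2-SVP in the gas phase proved 2.9 kcal/mol too high.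

Next, the kinds of energy, one at a time. Zero-point energy is the vibrational energy a molecule keeps even in its lowest state. With that term included, the calculation lands on a 14.7 kcal/mol barrier at ωB97M-V/def2-TZVP//B3LYP-D3(BJ)/def2-SVP in the gas phase, in electronic energy with zero-point energy, above the separated molecules. Enthalpy comes next, and there the saddle point has a 14.4 kcal/mol barrier at ωB97M-V/def2-TZVP//B3LYP-D3(BJ)/def2-SVP in the gas phase, in enthalpy, above the separated molecules. Free energy is the next kind, where the calculation has a 26.9 kcal/mol barrier at ωB97M-V/def2-TZVP//B3LYP-D3(BJ)/def2-SVP in the gas phase, in free energy (harmonic, 1 atm), above the separated molecules. The barrier, counted from the separated molecules, rises by 12.8 kcal/mol when free energy (harmonic, 1 atm) takes the place of electronic energy at B3LYP-D3(BJ)/def2-SVP in the gas phase. With the low modes treated after Grimme, the figure is a 27.5 kcal/mol barrier at ωB97M-V/def2-TZVP//B3LYP-D3(BJ)/def2-SVP in the gas phase, in free energy (low modes after Grimme, 1 atm), above the separated molecules.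

The standard state comes last. The harmonic treatment there gives a 25.0 kcal/mol barrier at ωB97M-V/def2-TZVP//B3LYP-D3(BJ)/def2-SVP in the gas phase, in free energy (harmonic, 1 M), above the separated molecules. The Grimme treatment there gives a 25.6 kcal/mol barrier at ωB97M-V/def2-TZVP//B3LYP-D3(BJ)/def2-SVP in the gas phase, in free energy (low modes after Grimme, 1 M), above the separated molecules.

Now where the step leads. The geometry level alone gives a -71.7 kcal/mol reaction energy at B3LYP-D3(BJ)/def2-SVP in the gas phase, in electronic energy, between the minima at the two ends of the path. The path itself gives a -74.0 kcal/mol reaction energy at ωB97M-V/def2-TZVP//B3LYP-D3(BJ)/def2-SVP in the gas phase, in electronic energy, between the minima at the two ends of the path. The separated species give a -77.5 kcal/mol reaction energy at ωB97M-V/def2-TZVP//B3LYP-D3(BJ)/def2-SVP in the gas phase, in electronic energy, between the separate, relaxed molecules of the two sides. The blind forecast of -60.0 kcal/mol for the reaction energy in electronic energy between the separate, relaxed molecules of the two sides at ωB97M-V/def2-TZVP//B3LYP-D3(BJ)/def2-SVP in the gas phase proved 17.5 kcal/mol too high.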